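`N#Cc1cccc([C:9]#[N+:6][N-:5][C:3](c2ccccc2)=[O:8])c1`

The bonds to sort out are C9-O8, which has to be made, and N5-C3, C9-N6 and C3-O8, which change order, all in this reaction: `N#Cc1cccc([C:9]#[N+:6][N-:5][C:3](c2ccccc2)=[O:8])c1>>N#Cc1cccc(-[c:9]2[n:6][n:5][c:3](-c3ccccc3)[o:8]2)c1`. The step drawn here, read from left to right, is a ring closure of an N-acyl nitrile imine to a 1,3,4-oxadiazole.

Nothing on the list breaks outright, and that is worth remembering when I come back to these notes. Start with the reactant. The reacting atoms form an open chain, in the order C9, N6, N5, C3, O8, and none of them carries a hydrogen. At one end, C9 bears a benzene ring and is joined to N6 by a triple bond. That benzene ring has a cyano group meta to C9, and the cyano group plays no part in the change as drawn. N6 carries the formal plus charge and N5 the formal minus charge. N5 is joined to C3 by a single bond. C3 is a carbonyl carbon: it bears a phenyl group and has a double bond to O8, which sits at the other end of the chain and has no other neighbour. C9 and O8 have no bond between them in the reactant, and three atoms, N6, N5 and C3, stand between them.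

In the product, the new bond C9-O8 closes a five-membered ring, with O8 now bridging C9 and C3. In the Kekulé drawing, C3-O8 drops to a single bond, N5-C3 rises to a double bond, and C9-N6 is a double bond. The formal charges are gone, and C9 and C3 keep their aryl groups as ring substituents.

The geometries come from B3LYP-D3(BJ)/def2-SVP; the barriers, electronic energies in the gas phase, count from the reactant at its lowest located minimum. The barrier of this step: 6.3 kcal/mol at B3LYP-D3(BJ)/def2-SVP; 5.0 kcal/mol at ωB97M-V/def2-TZVP; the move, -1.3 kcal/mol. In its class, 44 steps computed alike, the same change comes to -1.4 kcal/mol in the median and to between -2.2 kcal/mol and -1.3 kcal/mol in eight of ten: this step lies at the upper edge of that span. The barrier at B3LYP-D3(BJ)/def2-SVP with the class's median added came within 0.8 kcal/mol of the barrier at ωB97M-V/def2-TZVP in eight of ten or more of these steps: allow for as much on a next step of the class. For this step the sum is 4.9 kcal/mol and the barrier at ωB97M-V/def2-TZVP 5.0 kcal/mol: 0.1 kcal/mol apart, within the allowance.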